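`[H]/N=[CH:8]/[NH:9][C:7](=O)[OH:6]`

Two bonds have to break, N9-C8 and C7-O6, and one new bond, C8-O6, forms. In the reactant `[H]/N=[CH:8]/[NH:9][C:7](=O)[OH:6]` the nitrogen N9 links the imine carbon C8 to the carboxyl carbon C7, and C7 carries the hydroxyl oxygen O6. The products are `[H]/N=[CH:8]/[OH:6]` and `O=[C:7]=[NH:9]`. Reading the labels across the arrow, O6 keeps its hydrogen and changes its carbon partner, from C7 to C8. N9 keeps its hydrogen as well and stays on C7 while it is cut from C8. N9-C7, drawn single in the reactant, rises to a double bond in the isocyanic acid fragment. The hydroxyl group thus takes the nitrogen's place on C8, and one molecule becomes two.

At the saddle point the reacting atoms O6, C7, N9 and C8 form a ring of four atoms. All three changes of connectivity belong to this one step. The saddle point and the minima on both sides of it were optimised at B3LYP-D3(BJ)/def2-SVP in the gas phase; every other level named below is a single point on those structures.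

How high does the saddle point lie above the reactant minimum? How does the answer depend on the level at which the energy is evaluated? A convention comes in front of the energies: what follows is electronic energy at B3LYP-D3(BJ)/def2-SVP in the gas phase wherever nothing else is named, with each barrier counted from the minimum at the reactant end of the path. At the geometry's own level the calculation finds a 76.4 kcal/mol barrier in electronic energy above the minimum at the reactant end of the path at B3LYP-D3(BJ)/def2-SVP in the gas phase. The two fragments at the product end correspond to a reaction energy in electronic energy between the minima at the two ends of the path at B3LYP-D3(BJ)/def2-SVP in the gas phase that comes to 16.7 kcal/mol.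

The next level keeps the basis set and leaves out the dispersion correction. Here the step has a 76.6 kcal/mol barrier in electronic energy above the minimum at the reactant end of the path at B3LYP/def2-SVP//B3LYP-D3(BJ)/def2-SVP in the gas phase, accompanied by a reaction energy in electronic energy between the minima at the two ends of the path at B3LYP/def2-SVP//B3LYP-D3(BJ)/def2-SVP in the gas phase that comes to 16.2 kcal/mol. As for the correction itself, at B3LYP-D3(BJ)/def2-SVP, in electronic energy, the D3(BJ) dispersion term moves the barrier, counted from the minimum at the reactant end of the path, by 0.2 kcal/mol, which counts as about the same.

The remaining level changes both the density functional and the basis set. The single points yield a 77.2 kcal/mol barrier in electronic energy above the minimum at the reactant end of the path at M06-2X/def2-TZVP//B3LYP-D3(BJ)/def2-SVP in the gas phase. The same single points put beside it a reaction energy in electronic energy between the minima at the two ends of the path at M06-2X/def2-TZVP//B3LYP-D3(BJ)/def2-SVP in the gas phase that comes to 16.1 kcal/mol. For the barrier of this one saddle point, set against B3LYP-D3(BJ)/def2-SVP, M06-2X/def2-TZVP//B3LYP-D3(BJ)/def2-SVP moves the barrier, counted from the minimum at the reactant end of the path, by 0.8 kcal/mol, which counts as about the same, both in electronic energy in the gas phase.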